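`[H]/N=[C:9](\C)[N+:7](=[CH2:1])[CH2-:4]`

The bonds to find are C4-C9, to be made, and C9-N7, to be broken, and you find them in this reaction: `[H]/N=[C:9](\C)[N+:7](=[CH2:1])[CH2-:4]>>[H]/N=[C:9](\C)[CH2:4][N:7]=[CH2:1]`. A carbon-carbon bond forms and a carbon-nitrogen bond breaks: this step and the other members of its class, steps that start from one molecule, taken from a public data set and computed anew, share this pattern of bonds. Of a structure only the changing bonds, and which of them have an atom in common, decide on membership; 10 non-hydrogen atoms is the largest member's size.

What is the reactant? It is one open-chain molecule, neutral overall, with two formal charges on neighbouring atoms. N7 bears the positive charge and holds three carbons: C1, a methylene end joined by a double bond, then C4 and C9. C4 bears the negative charge and two hydrogens, and its one heavy neighbour is N7. What sits on C9? A methyl group and a nitrogen joined by a double bond, and that nitrogen carries one hydrogen. Where does C9 end up? On C4: the new C4-C9 bond takes the place of C9-N7, and C9 brings its methyl group and its imine nitrogen with it. C4 is now a neutral methylene between C9 and N7. N7 now has two neighbours and no formal charge, and the product carries no formal charges, with an imine at each end of its chain. What shape do the labelled atoms take at the saddle point? Three of the four form a ring there, and the fourth lies outside it.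

Gas phase, electronic energies, barriers from the minimum at the reactant end of the path; the geometries come from B3LYP-D3(BJ)/def2-SVP. The barrier of this step: 30.6 kcal/mol at B3LYP-D3(BJ)/def2-SVP; 29.4 kcal/mol at ωB97M-V/def2-TZVP; the move, -1.2 kcal/mol. Its class, 155 steps computed alike, has a median of +0.3 kcal/mol for that change, with eight of ten from -5.1 kcal/mol to +6.3 kcal/mol: this step lies inside that span. In the median the class hardly moves, by +0.3 kcal/mol: what matters is the allowance; for a next step computed alike expect the barrier at ωB97M-V/def2-TZVP within 6.0 kcal/mol of its barrier at B3LYP-D3(BJ)/def2-SVP plus the class's median: it held in eight of ten or more of these steps. Left as it stands, this step's 30.6 kcal/mol at B3LYP-D3(BJ)/def2-SVP lies 1.2 kcal/mol from its barrier at ωB97M-V/def2-TZVP; adding the median gives 30.9 kcal/mol and leaves 1.5 kcal/mol: within the allowance; here the barrier at B3LYP-D3(BJ)/def2-SVP taken as it is lies nearer than the sum. This step is itself among the 155 steps counted.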